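For the step `CS/[CH:1]=[CH:5]/[CH:4]=[CH2:3].C[C:9](C(=O)C(F)(F)F)=[CH2:8]>>CS[C@H:1]1[CH:5]=[CH:4][CH2:3][C@@:9](C)(C(=O)C(F)(F)F)[CH2:8]1`, how high is the barrier, and what becomes of that number when the same saddle point is taken to other levels of theory and other media?

Two bonds have to be made, C3-C9 and C1-C8, and no atom loses its link to a neighbour outright. C1 carries the sulfur atom with its methyl group, and C3 is a methylene end of the same chain. In the second molecule, C8 is a methylene end, while C9 bears a methyl group and the trifluoroacetyl group. C5-C1 drops to a single bond, C3-C4 drops to a single bond and C9-C8 drops to a single bond, whereas C4-C5 rises to a double bond. The drawn product is a six-membered ring made of C1, C5, C4, C3, C9 and C8, with its one remaining ring double bond at C4-C5. As drawn, from left to right, this step is a Diels-Alder reaction. The transition state in question is endo, with the trifluoroacetyl carbonyl group s-cis to the C9-C8 double bond, and its reacting atoms form a ring of six atoms.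

How high does this saddle point stand, and how far does its height depend on the way it is evaluated? Energies are given in electronic energy at ωB97M-V/def2-TZVP//B3LYP-D3(BJ)/def2-SVP in the gas phase and a barrier is counted from the separated molecules, unless something else is named. On that convention the step has a barrier of 16.5 kcal/mol at ωB97M-V/def2-TZVP//B3LYP-D3(BJ)/def2-SVP in the gas phase, in electronic energy, above the separated molecules.

The geometries can now stay as they are while the level of theory changes. Side by side, with the saddle point and the minima on both sides kept as optimised at B3LYP-D3(BJ)/def2-SVP, the barrier in electronic energy above the separated molecules in the gas phase comes to 9.2 kcal/mol at B3LYP-D3(BJ)/def2-SVP, 22.2 kcal/mol at B3LYP/6-31G(d), 14.7 kcal/mol at B3LYP-D3(BJ)/def2-TZVP, 13.2 kcal/mol at ωB97X-D/def2-SVP and 16.5 kcal/mol at ωB97M-V/def2-TZVP. Each of these values can be set against the level that produced the geometries. In electronic energy in the gas phase, the change from B3LYP-D3(BJ)/def2-SVP to B3LYP/6-31G(d)//B3LYP-D3(BJ)/def2-SVP raises the barrier, counted from the separated molecules, by 13.0 kcal/mol. Next, in electronic energy in the gas phase, the change from B3LYP-D3(BJ)/def2-SVP to B3LYP-D3(BJ)/def2-TZVP//B3LYP-D3(BJ)/def2-SVP raises the barrier, counted from the separated molecules, by 5.5 kcal/mol. Then, in electronic energy in the gas phase, the change from B3LYP-D3(BJ)/def2-SVP to ωB97X-D/def2-SVP//B3LYP-D3(BJ)/def2-SVP raises the barrier, counted from the separated molecules, by 4.0 kcal/mol.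

What remains is the medium, treated by continuum models. Going from the gas phase to a conductor-like polarizable continuum model of acetonitrile at B3LYP-D3(BJ)/def2-SVP, in electronic energy, moves the barrier, counted from the separated molecules, by 0.2 kcal/mol: the two values count as about the same. In the same way, going from the gas phase to the SMD (solvation model based on density) continuum model of acetonitrile at B3LYP-D3(BJ)/def2-SVP, in electronic energy, moves the barrier, counted from the separated molecules, by 0.1 kcal/mol: the two values count as about the same. For the second medium, going from the gas phase to a conductor-like polarizable continuum model of toluene at B3LYP-D3(BJ)/def2-SVP, in electronic energy, moves the barrier, counted from the separated molecules, by 0.1 kcal/mol: the two values count as about the same. With the other model, going from the gas phase to the SMD (solvation model based on density) continuum model of toluene at B3LYP-D3(BJ)/def2-SVP, in electronic energy, moves the barrier, counted from the separated molecules, by 0.4 kcal/mol: the two values count as about the same.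

Where does the step lead? The path shows a -27.8 kcal/mol reaction energy at B3LYP-D3(BJ)/def2-SVP in the gas phase, in electronic energy, between the minima at the two ends of the path. It ends with a -32.8 kcal/mol reaction energy at ωB97M-V/def2-TZVP//B3LYP-D3(BJ)/def2-SVP in the gas phase, in electronic energy, between the minima at the two ends of the path.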